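`C[C:6](=[O:1])[C:5](C1OCCO1)=[C:2]=[O:9].CO[C:8]#[CH:3]>>CO[c:8]1[o:1][c:6](C)[c:5](C2OCCO2)[c:2](=[O:9])[cH:3]1`

`C[C:6](=[O:1])[C:5](c1cccnc1)=[C:2]=[O:9].CO[C:8]#[CH:3]>>CO[c:8]1[o:1][c:6](C)[c:5](-c2cccnc2)[c:2](=[O:9])[cH:3]1`

One class holds both reactions shown: taken from left to right as drawn, either one is a [4+2] cycloaddition of an alpha-oxoketene with an alkyne to a 4H-pyran-4-one.

Both members start from the same alkyne, with a methoxy group on C8 and a hydrogen on C3. Both also start from an alpha-oxoketene with the same skeleton: C6 carries a methyl group and a double bond to O1 and is joined to C5, C5 is double-bonded to C2, and C2 is double-bonded to O9. The left-hand side of each reaction holds these two separate molecules, and the right-hand side holds one molecule. That molecule contains a ring of six atoms, with O1, C6, C5, C2, C3 and C8 in this sequence. Two bonds are new on the right-hand side: O1-C8 forms between the acetyl oxygen and the methoxy-bearing alkyne carbon, and C2-C3 forms between the ketene carbon and the alkyne carbon that bears hydrogen. No pair of atoms loses its connection. O1-C6 drops to a single bond, C5-C2 drops to a single bond, C8-C3 drops to a double bond, and C6-C5 rises to a double bond. The one group that is changed stands on C5 on both sides, and C5 is itself an atom whose bonds change. In the 1,3-dioxolan-2-yl member the group is a saturated ring of five atoms, bound to C5 through the carbon between its two oxygens. In the 3-pyridyl member it is a ring of six atoms with one nitrogen, bound to C5 through a carbon separated from that nitrogen by one other carbon.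

One definition serves both members: right-hand side less left-hand side, taken between the separate, relaxed molecules of the two sides; reaction energies are ranked with their signs, the more negative being the lower, and not ranked at 1.0 kcal/mol or less apart; the reaction energies compared are electronic ones, from the single level B3LYP-D3(BJ)/def2-SVP; the same structures, those optimised in the gas phase, are used in both media. The 1,3-dioxolan-2-yl member has a reaction energy of -76.6 kcal/mol in the gas phase, the 3-pyridyl member one of -76.9 kcal/mol: a difference of 0.3 kcal/mol, too close to call. In a conductor-like polarizable continuum model of acetonitrile, -76.1 kcal/mol is computed as the reaction energy of the 1,3-dioxolan-2-yl member, -77.4 kcal/mol as that of the 3-pyridyl member: a difference of 1.3 kcal/mol, and the 3-pyridyl member lies lower. The difference, the 3-pyridyl member's reaction energy less the 1,3-dioxolan-2-yl member's, is itself a reaction energy: that of a formal exchange, the 3-pyridyl member's reaction run forwards and the 1,3-dioxolan-2-yl member's run backwards. Between the gas phase and the conductor-like model of acetonitrile the shifts in reaction energy are +0.5 kcal/mol for the 1,3-dioxolan-2-yl member, -0.5 kcal/mol for the 3-pyridyl member; that takes the difference from -0.3 kcal/mol to -1.3 kcal/mol: a change of 1.0 kcal/mol. From 229 reactions of this class 333 pairs were formed and counted: signs aside, the median is 0.9 kcal/mol for a reaction energy's shift and 0.4 kcal/mol for a difference's change, and 1.1 kcal/mol bounds the change in eight pairs out of ten; a lower member can be named in the gas phase in 217 pairs: in the conductor-like model of acetonitrile the same member is lower in 196, the other in 1, and the call is too close in 20; this pair is one of the pairs counted for the class. Looking ahead to the next pair of this class, the difference in the conductor-like model of acetonitrile can be put equal to the one in the gas phase, a rule that is off by 1.1 kcal/mol or less eight times out of ten; of the 217 ranked pairs the ranking survives in 196; single reaction energies are shifted at least twice as much, 0.9 kcal/mol against 0.4 kcal/mol in the median; the counts compare one setting with the other and give no verdict on the continuum model. Carried over unchanged, this pair's difference would be off by 1.0 kcal/mol, within the 1.1 kcal/mol allowed; in the gas phase no lower member can be named, while in the conductor-like model of acetonitrile the 3-pyridyl member lies lower.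

How often such an estimate holds was counted on some computed cases of the class; for further cases it may hold less often.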